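`C[C:4]1=[CH:7][O:8][CH2:9]1`

A methyl group sits on C4, the one ring carbon that carries no hydrogen. C4 is joined to C7 by the double bond and to C9 by a single bond. C7 bears one hydrogen and is bonded to O8. C9 is a methylene carbon with two hydrogens, and it too is bonded to O8. O8 carries no substituent beyond its two neighbours, C7 and C9. Of the four ring atoms, C4 alone bears a carbon substituent, and the methyl carbon is separated by C4 from both C7 and C9. The reaction as drawn is `C[C:4]1=[CH:7][O:8][CH2:9]1>>C[C:4]([CH:7]=[O:8])=[CH2:9]`. As drawn, from left to right, this step is a four-electron ring opening of a 2H-oxete.

The reactant `C[C:4]1=[CH:7][O:8][CH2:9]1` holds a four-membered ring of three carbons and one oxygen, with one double bond in that ring. The product `[CH2:9]=[C:4](C)[CH:7]=[O:8]` is open-chain, an unsaturated aldehyde and an isomer of the reactant. Read from left to right, the drawn structures give one bond that breaks: O8-C9, the link between the oxygen and the methylene carbon. No connection appears between atoms that were unconnected in the reactant, and the sequence C9, C4, C7, O8 stays intact as a chain. Along that chain the bonds change their order. O8-C7 rises to a double bond, and this is the carbonyl group of the aldehyde. C4-C9 rises to a double bond, and C9 ends as a terminal methylene group. C7-C4 drops to a single bond, and this single bond joins the two new double bonds in the product. No hydrogen moves in the drawn change: C7 keeps its one hydrogen and becomes the aldehyde carbon, and C9 keeps its two. The methyl group stays on C4, which in the product carries three carbon-bearing or carbon neighbours: the methyl carbon, the aldehyde carbon C7 and the methylene carbon C9.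

A bond's progress is the share made of its change in Wiberg bond order from end to end of the path; the energies, electronic, in the gas phase, at B3LYP-D3(BJ)/def2-SVP, count from the minimum at the reactant end of the path. 27.6 kcal/mol is the barrier, -27.8 kcal/mol the reaction energy. The saddle point in numbers: O8-C9 1.96 Å (bond order 0.57). There the breaking bond has come 42% of its way; in its class, 209 steps computed alike, the median is 48% and eight of ten lie between 45% and 57%: this step lies under the lower end of that span. Up to a reaction energy of -27.6 kcal/mol, their median, these steps make up the more downhill half, with saddle points at a median of 48%; the other half at 50%: 2 points apart, the more downhill half the less far along, but step by step the tie is weak (a correlation of +0.23 between reaction energy and progress; under +0.50): in this class the two halves do not part clearly; this step is of the more downhill half. Beside two other classes computed alike, from the most downhill on, each with its median reaction energy and the median of how far the bonds have come at its saddle points: 120 steps of the kind an epoxidation of an alkene by a peracid (the Prilezhaev reaction): -52.6 kcal/mol, 28%; this step's own class, 209 steps: -27.6 kcal/mol, 48%; 509 steps of the kind a Cope rearrangement: -2.0 kcal/mol, 49%. Within 9 points of the median of this step's class: there lie eight of ten or more of its steps, and so much a next step of the class has to allow for.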